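`C=[C:9](C)/[N:6]=[N:7]\[CH:2]=O`

Let's draw the ring first. At the saddle point of this step the reacting atoms form a ring of four atoms: C9, N6, N7 and C2. Here is the step on the board, labels and all: `C=[C:9](C)/[N:6]=[N:7]\[CH:2]=O>>C=[C:9](C)[CH:2]=O.[N:7]#[N:6]`. We read the left side atom by atom. C9 carries a methyl group and a methylene end, and it is joined to N6. N6 and N7 have a double bond drawn between them. N7 is joined to C2, and C2 is the carbon of a formyl group. On the right we find `C=[C:9](C)[CH:2]=O` and `[N:7]#[N:6]`. So C9-C2 is a new bond, C9-N6 breaks and C2-N7 breaks. The two nitrogen atoms end up as one molecule, with a triple bond drawn between N6 and N7.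

The saddle point and the minima on both sides of it are optimised at B3LYP-D3(BJ)/def2-SVP, and every other level we discuss is a single point on those geometries. Two questions go on the board. How far does the barrier differ from level to level? And how high is it at each? Before we write any number, a word on the convention: energies are given in electronic energy at B3LYP-D3(BJ)/def2-SVP in the gas phase, unless something else is named, and a barrier is counted from the minimum at the reactant end of the path.

We walk through the other levels one at a time, starting from the one that shares its basis set with the geometry's own level. Going from B3LYP-D3(BJ)/def2-SVP to B3LYP/def2-SVP//B3LYP-D3(BJ)/def2-SVP, in electronic energy in the gas phase, moves the barrier, counted from the minimum at the reactant end of the path, by 0.5 kcal/mol, which counts as about the same. The two remaining levels carry another basis set. Going from B3LYP-D3(BJ)/def2-SVP to M06-2X/def2-TZVP//B3LYP-D3(BJ)/def2-SVP, in electronic energy in the gas phase, moves the barrier, counted from the minimum at the reactant end of the path, by 0.6 kcal/mol, which counts as about the same. One name remains on our list. Going from B3LYP-D3(BJ)/def2-SVP to ωB97M-V/def2-TZVP//B3LYP-D3(BJ)/def2-SVP, in electronic energy in the gas phase, moves the barrier, counted from the minimum at the reactant end of the path, by 0.6 kcal/mol, which counts as about the same.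

Now for the heights themselves, in the same order. With the saddle point and the minima on both sides kept as optimised at B3LYP-D3(BJ)/def2-SVP, the barrier in electronic energy above the minimum at the reactant end of the path in the gas phase comes to 52.2 kcal/mol at B3LYP-D3(BJ)/def2-SVP, 52.7 kcal/mol at B3LYP/def2-SVP, 52.8 kcal/mol at M06-2X/def2-TZVP and 52.8 kcal/mol at ωB97M-V/def2-TZVP.

One quantity stays open: what separates the two ends of the path at each level? We start the column with a reaction energy of -55.7 kcal/mol in electronic energy between the minima at the two ends of the path at B3LYP-D3(BJ)/def2-SVP in the gas phase. Beside it goes a reaction energy of -56.8 kcal/mol in electronic energy between the minima at the two ends of the path at B3LYP/def2-SVP//B3LYP-D3(BJ)/def2-SVP in the gas phase. Then comes a reaction energy of -62.7 kcal/mol in electronic energy between the minima at the two ends of the path at M06-2X/def2-TZVP//B3LYP-D3(BJ)/def2-SVP in the gas phase. The column closes with a reaction energy of -62.6 kcal/mol in electronic energy between the minima at the two ends of the path at ωB97M-V/def2-TZVP//B3LYP-D3(BJ)/def2-SVP in the gas phase.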